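I begin with the drawn structures: `O=C1C=CC(c2ccccn2)([OH:8])C=C1.Cn1cc[n+:3]([C:5](C)=O)c1.CC(=O)[O-:2]>>C[C:5](=O)[O:8]C1(c2ccccn2)C=CC(=O)C=C1.CC(=O)[OH:2].Cn1cc[n:3]c1`.

In kind, the step is an acyl transfer from an acyl imidazolium ion to an alcohol, with a carboxylate taking the proton.

I read the left side. The substrate carries O8 as a hydroxyl oxygen, with H8 on it. That oxygen stands on a ring carbon that also bears the pyridyl ring. The acetyl methylimidazolium holds its acetyl carbon C5 on N3 of a cationic ring. The acetate carries O2 and a negative charge.

I read the right side. C5 now sits on O8 in the ester, the former H8 sits on O2 in the acid, and the methylimidazole is neutral. So O8-C5 forms and H8-O2 forms. C5-N3 breaks and O8-H8 breaks.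

The forecaster was shown the structures, the changing bonds, the method and what was asked, but no number. I retell its reasoning now.

The forecaster reasoned that C5 should be a very strong electrophile. It thought the cationic ring should be an excellent leaving group. It argued that O8 should be a poor nucleophile because of its neighbours. The forecaster expected the reactants to lie as a tightly bound ion pair in the gas phase. It assumed that the transition state should demand some reorganisation. The forecaster judged that these costs should fix the barrier.

Then the two lengths. The forecaster reasoned that H8 should leave O8 only once O8 was substantially bonded to C5, since a bare alkoxide should be a stronger base than acetate in the gas phase. It argued that the electrostatic pull should still bring H8 close to O2 at the saddle. The forecaster pictured H8-O2 as somewhat stretched beside a normal acid hydroxyl bond. It pictured O8-C5 as partial yet fairly advanced, with C5 beginning to pyramidalise.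

Now I turn to the calculation. Behind both geometries and energies stands OrbMol v2, which is a neural network potential. The potential stands in for ωB97M-V/def2-TZVPD. A small network taught on like steps at the potential's target DFT level adjusted the electronic energies and left the geometries unchanged. Barriers count from the starting minimum, as gas-phase electronic energy; at the start of the path the molecules form a single complex.

I take the height of the step. This step has a barrier that comes to 10.5 kcal/mol. The blind guess of 13.0 kcal/mol for the barrier lies 2.5 kcal/mol over the calculated value. The step also has an energy change of -14.2 kcal/mol, between the minima at either end, with the products together as one complex. The start is one located arrangement of the partners, in one conformer, which need not be the lowest.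

Next I want the geometry, and the two bonds that break come up for inspection. The reactant side shows C5-N3 measuring 1.44 Å at the reactant end of the path. The saddle point shows a C5-N3 length of 1.52 Å. On the reactant side I find O8-H8 measuring 1.02 Å at the path's reactant end. The saddle point has O8-H8 measuring 1.39 Å at the transition state.

I want bond orders as well. Wiberg bond orders stem from GFN2-xTB. The saddle point carries a bond order of 0.82 for C5-N3 in the transition state and a bond order of 0.23 for O8-H8.

I move to the bond between O8 and C5. The saddle point carries a bond order of 0.34 for O8-C5. The product has O8-C5 of length 1.37 Å at the end of the path. The saddle point has O8-C5 at 1.97 Å. The forecast of 1.75 Å for O8-C5 is 0.22 Å shorter than the calculated value.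

One bond remains. The saddle point carries a bond order of 0.61 for H8-O2. The product has an H8-O2 length of 0.98 Å at the path's product end. The saddle point has H8-O2 at 1.08 Å. The guess of 1.15 Å for H8-O2 is 0.07 Å longer than the calculated value. At the saddle the proton transfer runs ahead of O8-C5 bonding, so H8 leaves O8 earlier than the forecaster guessed. Zero-point energy is missing from the electronic energies, and a hydrogen moves in this step. The path ends with the imidazole off the carbon, and a shallow adduct in between cannot be ruled out at the reference level.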